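The forecaster reasoned that the two structures should meet as a nucleophile and an electrophile. The reaction as drawn is `C[C:10](C)=[CH:8]F.N#Cc1ccc([C:3](=[O:5])[O:6][OH:7])cc1>>C[C:10]1(C)[C@@H:8](F)[O:7]1.N#Cc1ccc([C:3]([OH:5])=[O:6])cc1`. As drawn, from left to right, this step is an epoxidation of an alkene by a peracid (the Prilezhaev reaction). In this step, partner A is `C[C:10](C)=[CH:8]F`, which bears C8 and C10, and partner B is `N#Cc1ccc([C:3](=[O:5])[O:6][OH:7])cc1`, which bears C3, O5, O6, O7 and H7.

Partner A has a carbon-carbon double bond between C10, which carries two methyl groups, and C8, which carries one fluorine and one hydrogen. Partner B has a benzene ring with a cyano group opposite the ring carbon that bears C3. C3 is double-bonded to O5 and single-bonded to O6, O6 is bonded to O7, and O7 bears H7. As drawn, C10-O7 and C8-O7 form, and O7-O6 breaks. O7-H7 breaks and H7-O5 forms. C10-C8 drops to a single bond, C3-O5 drops to a single bond, and O6-C3 rises to a double bond. The first product carries a three-membered ring, with the fluorine and the two methyl groups still in place. The second product keeps the cyano group and the benzene ring.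

The forecaster reasoned that partner A should be the nucleophile and partner B the electrophile. It reasoned that the cyano group should make partner B more electrophilic. The two methyl groups on C10 should raise the nucleophilicity of partner A. The fluorine on C8 was thought to pull density out of the double bond and to donate only weakly. The forecaster concluded that partner A should be moderately activated on balance. It concluded that the barrier should have the size typical for an activated peracid and a trisubstituted alkene.

The forecaster pictured one concerted transfer of O7 to C10 and C8. It expected both new carbon-oxygen bonds to remain long at the transition state. It reasoned that positive charge should build more comfortably at C10, and it expected C8-O7 to be somewhat the longer of the two, but this runs the usual rule backwards: the carbon that better bears the charge tends to have the longer forming bond. It expected O7-O6 to be appreciably stretched by then. It assumed that the transfer of H7 would trail these changes. It concluded that the transition state should be central overall.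

The saddle point in the calculation carries a single imaginary frequency of 413i cm-1. On the carbon side of the transferred oxygen, the optimised structure has a C8-O7 distance of 2.07 Å at the transition state. The forecast of 2.10 Å for C8-O7 proved 0.03 Å too long, which counts as a hit. The other new bond to carbon stands at a C10-O7 distance of 2.18 Å. The forecast that C8-O7 would be the longer of the two does not hold. The oxygen-oxygen bond starts from an O7-O6 distance of 1.42 Å at the reactant end of the path and arrives at an O7-O6 distance of 1.81 Å at the transition state. The forecast of 1.85 Å for O7-O6 proved 0.04 Å too long, which counts as a hit. For the migrating hydrogen, H7-O5 at the transition state, 1.66 Å, is longer than O7-H7, 1.01 Å.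

How far has each bond come at this point? Here the charges are IAO charges and the bond orders are of Wiberg's kind, in the IAO basis, at B3LYP-D3(BJ)/def2-SVP. On the side of the new ring, C8-O7 stands at 29% of its change in bond order at the transition state, and C10-O7 stands at 27% of its change in bond order. Of the two bonds that break, O7-O6 stands at 45% of its change in bond order, and O7-H7 stands at 7% of its change in bond order. The remaining new bond is the one to hydrogen: H7-O5 stands at 12% of its change in bond order. Over all of them, on average the several forming and breaking bonds stand at 24% of their change in bond order. The blind forecast that the transition state would be central does not hold: this is an early transition state. Along the path the bonds change in one stage. The structure has a synchronicity of 0.70 at the transition state. As for the sequence, along the path H7-O5 and O7-H7 change together, and along the path O7-O6 changes before H7-O5.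

Charge passes between the two molecules: partner A has given up 0.35 e of charge at the transition state, and partner B has taken up 0.35 e of charge at the transition state. On the orbitals, the gap from the HOMO of partner A to the LUMO of partner B at B3LYP-D3(BJ)/def2-SVP, 3.7 eV, is smaller than the gap from the HOMO of partner B to the LUMO of partner A at B3LYP-D3(BJ)/def2-SVP, 8.5 eV.

That leaves the energies. The level is ωB97M-V/def2-TZVP//B3LYP-D3(BJ)/def2-SVP in the gas phase, the energies are given in electronic energy and a barrier is counted from the complex of the two partners, unless something else is named. Between the two ends of the step lies a -63.9 kcal/mol reaction energy at ωB97M-V/def2-TZVP//B3LYP-D3(BJ)/def2-SVP in the gas phase, in electronic energy, between the minima at the two ends of the path. Level after level on the same structures (the saddle point and the minima on both sides, from B3LYP-D3(BJ)/def2-SVP), the barrier in electronic energy above the complex of the two partners in the gas phase reads 14.6 kcal/mol at B3LYP-D3(BJ)/def2-SVP, 27.8 kcal/mol at M06-2X/def2-TZVP, 17.5 kcal/mol at PBE0-D3(BJ)/def2-SVP, 23.2 kcal/mol at ωB97X-D/def2-SVP and 23.8 kcal/mol at ωB97M-V/def2-TZVP. The blind forecast of 15.0 kcal/mol for the barrier in electronic energy above the complex of the two partners at ωB97M-V/def2-TZVP//B3LYP-D3(BJ)/def2-SVP in the gas phase proved 8.8 kcal/mol too low.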